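Groups at the reacting atoms, read straight off the drawing, with those atoms labelled: `C/[CH:7]=[N:6]/N.O=[CH:8][NH:1]O>>C[CH:7]([N:6](N)[CH:8]=O)[NH:1]O`. The bonds that change in this step: two carbon-nitrogen bonds form, a carbon-nitrogen bond breaks and a carbon-nitrogen double bond becomes a single bond; the members of its class, steps that start from two molecules, drawn from a public data set and recomputed here, share this pattern. In the steps of one class the same bonds change and the same ones share an atom; the members have at most 10 non-hydrogen atoms. The left-hand molecule is the hydrazone of acetaldehyde. C7 is its imine carbon and carries a methyl group and one hydrogen. N6, at the other end of the double bond, carries an amino group and no hydrogen. The right-hand molecule is formamide with a hydroxy group on its nitrogen. C8 is the formyl carbon, with its doubly bonded oxygen and one hydrogen, and N1 carries one hydrogen and the hydroxy group. At the start, N1 and C8 are bonded to each other within one molecule, and C7 and N6 within the other. Each new bond joins an atom of one molecule to an atom of the other: C7-N1 forms and N6-C8 forms. N1-C8 breaks, which takes the formyl group off N1, and C7-N6 drops to a single bond. At the saddle point the reacting atoms C7, N6, C8 and N1 form a ring of four atoms. New in the product: C7 is a saturated carbon bearing both N1 and N6, and N6 bears the formyl group beside its amino group.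

Measured from the separated molecules, the two barriers share one level, B3LYP-D3(BJ)/def2-SVP, which also gave geometries and harmonic frequencies; each gas counts as ideal, 1 atm, 298.15 K; in this class two molecules meet at the saddle point. To the electronic barrier are added the changes in zero-point energy and thermal enthalpy and the entropy term, which is minus the temperature times the change in entropy. A correction of +13.7 kcal/mol leads from this step's barrier of 41.2 kcal/mol in electronic energy to 54.9 kcal/mol in free energy. By itself the entropy term is +13.1 kcal/mol: two molecules that moved freely are one unit at the saddle point, and that motion is now vibration. Four in five of 102 counted steps of the class show a correction from +12.0 kcal/mol to +15.1 kcal/mol, median +13.9 kcal/mol; this step's correction lies inside that range. An estimate for a further step of the class: its electronic barrier and 13.9 kcal/mol on top, give or take 1.9 kcal/mol; at least four counted steps in five bear that out. Tried on this step: 41.2 kcal/mol and 13.9 kcal/mol add up to 55.1 kcal/mol; the calculation gives 54.9 kcal/mol: 0.2 kcal/mol off, inside the margin.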